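The bonds to be made and broken lie among the labelled atoms of this reaction: `COC(OC)/[N:1]=[CH:9]/[CH:8]=[CH:2]\[O:5][SiH:4](C)C>>COC(OC)[N:1](/[CH:9]=[CH:8]\[CH:2]=[O:5])[SiH:4](C)C`.

The step drawn here, read from left to right, is a 1,5-shift of a silyl group from oxygen to nitrogen.

What is the molecule on the left? It is an open chain with an imine at one end and a silyl enol ether at the other. The imine nitrogen N1 carries a dimethoxymethyl group and has its double bond to C9. The enol part runs from C8 through C2 to O5, with a double bond between C8 and C2. As drawn, C9 and O5 stand on the same side of that double bond. O5 carries Si4, a silicon atom that bears one hydrogen and two methyl groups.

What is the molecule on the right? It is again an open chain, now with an enamine at one end and an aldehyde at the other. The silyl group stands on N1, beside the dimethoxymethyl group, and O5 is the aldehyde oxygen on C2.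

Which bonds are new, and which are gone? N1-Si4 forms and O5-Si4 breaks.

What happens along the chain between N1 and O5? N1-C9 drops to a single bond. C9-C8 rises to a double bond. C8-C2 drops to a single bond. C2-O5 rises to a double bond.

Throughout this class one molecule becomes another; the geometries, the harmonic frequencies and the energies all come from one level, B3LYP-D3(BJ)/def2-SVP in the gas phase; both reaction energies are taken between the reactant and the product, each at its lowest located minimum, the reactant side's energy being taken off the product side's. The electronic reaction energy of this step, -1.6 kcal/mol, becomes -0.9 kcal/mol with zero-point energy: the correction amounts to +0.7 kcal/mol. Zero-point energy is what vibrations hold even at absolute zero; as many molecules leave as entered, and what changes is how stiff the vibrations are. Over all 14,077 computed steps in which one molecule becomes another, whatever their class, none larger than 26 non-hydrogen atoms, around a median of 0.0 kcal/mol, four in five of the corrections lie from -0.9 kcal/mol to +1.8 kcal/mol; without a class to go by, the estimate is the electronic reaction energy itself, give or take 1.8 kcal/mol. Narrowed to this class (66 counted steps) the median correction is +0.7 kcal/mol and four in five fall between +0.3 kcal/mol and +1.0 kcal/mol; the step told here stands inside that range. On a further step of the class the estimate of the reaction energy with zero-point energy is its electronic reaction energy plus 0.7 kcal/mol, give or take 0.4 kcal/mol, as far as that range reaches from the median; what the margin covers is the correction's spread, not the error of a reaction energy. Worked on this step, the rule by the count of molecules keeps -1.6 kcal/mol; computed: -0.9 kcal/mol; 0.7 kcal/mol apart, inside the count's margin of 1.8 kcal/mol. The class's rule on this step: -1.6 kcal/mol plus 0.7 kcal/mol gives -0.9 kcal/mol, which is the computed value to the tenth; of the two the class's rule lands nearer.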